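Take nothing on trust here, and begin where nothing has yet moved: the reactant `[H]/[N:5]=[N+:4](/C(O)=[C-:1]/C)[CH3:2]`. What can be read from the drawing alone? N4 carries a formal positive charge and holds three partners: the methyl carbon C2, the nitrogen N5, and the carbon that bears the hydroxyl group. That carbon is doubly bonded to C1, which carries a formal negative charge and a methyl group of its own. The product is `[H]/[N:5]=[N:4]/C(O)=[C:1](C)[CH3:2]`. In it both formal charges are gone, and the methyl carbon C2 sits on C1.

So the bookkeeping is short. C2-N4 breaks. C2-C1 forms. A methyl group moves from nitrogen to carbon across the one carbon atom that lies between them.

That settles what changes; it settles nothing about how. Three things have to be known. Where do the two bonds of C2 stand as the energy mounts? Where on the path does the transition state lie? And how high is the barrier?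

Two conventions are needed before any number means anything. On the bonds, by bond order is meant the Wiberg bond order in the IAO basis. On the energies, what follows is electronic energy at B3LYP-D3(BJ)/def2-SVP in the gas phase wherever nothing else is named, with each barrier counted from the minimum at the reactant end of the path.

Now onto the path. The thing to look at is C2 between its two partners, the length and bond order to N4 on one side and to C1 on the other. In the calculation, at 25% of the stretch of the path in which the bonds change the electronic energy at B3LYP-D3(BJ)/def2-SVP in the gas phase is 35.4 kcal/mol above the minimum at the reactant end of the path, with C2-C1 at 2.39 Å (bond order 0.24), C2-N4 at 1.86 Å (0.62).

Is that already the top? The location has to be given by the path itself: the transition state comes at 35% of the stretch of the path in which the bonds change. How is such a position to be rated? Judged by how far the bond changes have come, the transition state is central.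

What of the timing of the two bonds? Each has its own mark on the path. For the bond to nitrogen, C2-N4 reaches half of its change at 34% of the stretch of the path in which the bonds change. For the bond to carbon, C2-C1 reaches half of its change at 44% of that stretch. Does the path pause anywhere between these events? The path runs in one stage.

Beyond the saddle point the same two distances remain the ones to watch, and with them the energy relative to the start. Further on, at 75% of the stretch of the path in which the bonds change the electronic energy at B3LYP-D3(BJ)/def2-SVP in the gas phase is 6.0 kcal/mol above the minimum at the reactant end of the path, with C2-C1 at 2.03 Å (bond order 0.87), C2-N4 at 2.25 Å (0.07).

There remains the height of the barrier, and a sceptic asks for it from two methods. The path's own geometry level yields a barrier of 37.6 kcal/mol in electronic energy above the minimum at the reactant end of the path at B3LYP-D3(BJ)/def2-SVP in the gas phase. A single-point energy on the same geometries returns a barrier of 39.8 kcal/mol in electronic energy above the minimum at the reactant end of the path at ωB97M-V/def2-TZVP//B3LYP-D3(BJ)/def2-SVP in the gas phase.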